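Question: in the step `Fc1ccc([C:4]#[N+:5][N-:2][CH:3]=[CH2:7])cc1>>Fc1ccc([C:4]2=[N:5][N:2]=[CH:3][CH2:7]2)cc1`, which bonds change, how far has each come at the transition state, and how high is the barrier?

C4 carries the fluorophenyl group and is triply bonded to N5, which bears the positive formal charge. N2 bears the negative formal charge and links N5 to C3. C3 holds one hydrogen and a double bond to C7, and C7 is a methylene end. The two ends of the chain are therefore C4, with its aryl ring, and C7, with two hydrogens.

The step drawn here, read from left to right, is a 1,5-electrocyclisation of an N-vinyl nitrile imine.

The product is `Fc1ccc([C:4]2=[N:5][N:2]=[CH:3][CH2:7]2)cc1`, and it holds a five-membered ring. As drawn, one new bond forms, C4-C7, and no bond breaks. Around it the drawing shifts: N2-C3 rises to a double bond, C3-C7 drops to a single bond, and C4-N5 goes from triple to double. N2-N5 is drawn single on both sides.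

How far has C4-C7 come at the saddle point? Have the changes at C3 and N5 kept pace with it? Does charge move at either end of the new bond? How high is the barrier, and where does the step end?

At the saddle point the optimised structure has C4-C7 measuring 2.40 Å at the transition state, and the path ends with C4-C7 measuring 1.51 Å at the product end of the path. By bond order is meant the Wiberg bond order in the IAO basis, by charge the IAO charge, at B3LYP-D3(BJ)/def2-SVP. In these terms the same structure holds C4-C7 with a bond order of 0.33 at the transition state, and C4-C7 stands at 28% of its change in bond order. The two bonds at C3 appear as N2-C3 with a bond order of 1.36 and C3-C7 with a bond order of 1.56. The two bonds at N5 appear as C4-N5 with a bond order of 1.97 and N2-N5 with a bond order of 1.35.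

For charge, the calculation has C4 with a charge of 0.05 e at the reactant end of the path and C4 with a charge of 0.04 e at the transition state. The other end of the new bond shows C7 with a charge of -0.38 e at the reactant end of the path and C7 with a charge of -0.37 e at the transition state.

Where does this point lie between the two ends? This is an early transition state, and the path runs in one stage.

Now the height of the climb. Unless something else is named, an energy here is an electronic energy at ωB97M-V/def2-TZVP on geometries from B3LYP-D3(BJ)/def2-SVP in the gas phase, and a barrier is counted from the reactant at its lowest located minimum. The calculation gives a barrier of 12.7 kcal/mol in electronic energy above the reactant at its lowest located minimum at ωB97M-V/def2-TZVP//B3LYP-D3(BJ)/def2-SVP in the gas phase. The step ends with a reaction energy in electronic energy between the separate, relaxed molecules of the two sides at ωB97M-V/def2-TZVP//B3LYP-D3(BJ)/def2-SVP in the gas phase that comes to -50.4 kcal/mol.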